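Notes to self on this one. The forecaster saw the drawn structures, the bonds that change, the level, the medium and the question; it saw no number from the calculation. Start where it started, with the drawing: `N#Cc1ccc([C:7]2=[CH:4][CH:3]=[CH:10][CH2:5][S:6](=O)(=O)[CH2:9]2)cc1>>N#Cc1ccc([C:7](/[CH:4]=[CH:3]\[CH:10]=[CH2:5])=[CH2:9])cc1.O=[S:6]=O`.

The step drawn here, read from left to right, is a cheletropic loss of sulfur dioxide from a 2,7-dihydrothiepine 1,1-dioxide to a hexa-1,3,5-triene whose middle double bond is cis along the chain.

On the left stands a seven-membered ring with sulfur as one ring atom, two oxygens on that sulfur and a cyanophenyl group on a ring carbon. Now the labels. S6 is bonded to C5 and C9, both methylene carbons, and C7 bears the cyanophenyl group. The drawn ring double bonds lie between C4 and C7 and between C3 and C10. C5-S6 and C9-S6 both break, and sulfur leaves with its two oxygens. In the open chain on the right, C5-C10, C3-C4 and C7-C9 each rise to a double bond, while C10-C3 and C4-C7 each drop to a single bond. Three things to settle from that drawing: how high the barrier is, how long each breaking bond is at the transition state, and where that transition state stands on the path.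

From there the forecaster reasoned toward a barrier. It thought the carbon-sulfur bonds would be weak and the departing sulfur dioxide would be strongly stabilized. Both bonds would still have to stretch considerably before the pi system could delocalize. The forecaster judged that a seven-membered ring with a built-in diene should be better prepared for this than a five-membered analogue. It expected the cyanophenyl group on C7 to lower the barrier a little further by stabilizing developing radical or anionic character at C9, a premise that is probably mistaken, since the group sits on the middle carbon of the allyl unit and cannot take up that character by resonance.

For the lengths, the forecaster reasoned that the two bonds should break out of step. It expected partial breaking at C9-S6 to be better stabilized by the neighbouring aryl-bearing C7, probably the same mistake, since resonance carries such character to C7 from C5 and not from C9. It expected C9-S6 to be the longer of the two at the transition state. The forecaster pictured both bonds as partly broken and the carbon skeleton as midway between ring and open triene. It concluded that the transition state should be central along the path.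

Now the calculation, energy first. Barriers are counted from the minimum at the reactant end of the path; unless something else is named they are given in electronic energy, in the gas phase, at ωB97M-V/def2-TZVP//B3LYP-D3(BJ)/def2-SVP. The climb comes next. The barrier in electronic energy above the minimum at the reactant end of the path in the gas phase, always with the saddle point and the minima on both sides as optimised at B3LYP-D3(BJ)/def2-SVP, comes to 21.3 kcal/mol at B3LYP-D3(BJ)/def2-SVP, 33.5 kcal/mol at M06-2X/6-31G(d), 35.2 kcal/mol at PBE0-D3(BJ)/def2-TZVP, 37.0 kcal/mol at ωB97X-D/def2-TZVP and 38.1 kcal/mol at ωB97M-V/def2-TZVP. The blind forecast of 27.0 kcal/mol for the barrier in electronic energy above the minimum at the reactant end of the path at ωB97M-V/def2-TZVP//B3LYP-D3(BJ)/def2-SVP in the gas phase was 11.1 kcal/mol too low. The step as a whole carries a reaction energy of 21.9 kcal/mol in electronic energy between the minima at the two ends of the path at ωB97M-V/def2-TZVP//B3LYP-D3(BJ)/def2-SVP in the gas phase.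

Next the carbon-sulfur bonds. The path starts with C5-S6 measuring 1.85 Å at the reactant end of the path and C9-S6 measuring 1.84 Å. The transition state then has C5-S6 measuring 2.56 Å at the transition state. The forecast of 2.30 Å for C5-S6 was 0.26 Å too short. The other carbon-sulfur bond comes to C9-S6 measuring 2.22 Å. The forecast of 2.50 Å for C9-S6 was 0.28 Å too long. Side by side, C9-S6 at the transition state, 2.22 Å, is shorter than C5-S6, 2.56 Å.

Now the electrons. Charges are IAO charges and bond orders are Wiberg bond orders in the IAO basis, at B3LYP-D3(BJ)/def2-SVP. The transition state has a C5-S6 bond order of 0.17 at the transition state and a C9-S6 bond order of 0.36. The carbon chain at that point has a C5-C10 bond order of 1.62, a C3-C4 bond order of 1.55 and a C7-C9 bond order of 1.39. Its other two bonds show a C10-C3 bond order of 1.28 and a C4-C7 bond order of 1.29. Sulfur carries 1.91 e on S6 at the reactant end of the path and then 1.46 e on S6 at the transition state.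

How far have the breaking bonds come? C5-S6 has made 76% of its change in bond order, and C9-S6 has made 53% of its change in bond order. On average the two breaking bonds stand at 65% of their change in bond order. The calculation assigns a synchronicity of 0.82 at the transition state. Along the path the bonds change in one stage, and along the path C5-S6 changes before C9-S6. The blind forecast that the transition state would be central does not hold: the saddle point is late.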